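`C[S:4]CC1OCCO1.C1C[CH:8]([Br:9])C1`

Notes to self on this step, starting with what sits around the reacting atoms. S4 carries a methyl group and a methylene group. That methylene leads to a five-membered ring holding two oxygens, and the ring carbon attached to it sits between those oxygens. C8 is a ring carbon bearing Br9 and one hydrogen. The ring of the bromide is four-membered.

Both sides in full: `C[S:4]CC1OCCO1.C1C[CH:8]([Br:9])C1>>C[S@@+:4](CC1OCCO1)[CH:8]1CCC1.[Br-:9]`

Reading the labels, S4-C8 forms and C8-Br9 breaks. The left side is two neutral molecules, and the right side is a sulfonium cation with bromide beside it. The step drawn here, read from left to right, is a bimolecular alkylation of a sulfide by an alkyl halide to a sulfonium salt.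

What could be said from the structures alone? The forecaster reasoned that the sulfur should behave as an ordinary dialkyl sulfide, with the ring oxygens too far away to matter. It reasoned that a secondary carbon should raise the barrier over a methyl or primary centre. The ring was expected to add a further penalty, since flattening that carbon at the transition state would be resisted. The forecaster thought that bromide should help as a good leaving group. The forecaster concluded that the barrier should stand above that of a simple open-chain secondary bromide. The reaction energy was expected to be uphill in electronic terms, since charge separation should cost energy and a sulfonium salt should not be strongly favoured.

Now for real numbers, and first the convention behind them: the level is ωB97M-V/def2-TZVP//B3LYP-D3(BJ)/ma-def2-SVP (with p functions on hydrogen) in a conductor-like polarizable continuum model of acetonitrile and the energies are given in electronic energy, unless something else is named; a barrier is counted from the separated molecules; the geometries were optimised in that medium too. For this saddle point the calculation gives a barrier of 20.0 kcal/mol in electronic energy above the separated molecules at ωB97M-V/def2-TZVP//B3LYP-D3(BJ)/ma-def2-SVP (with p functions on hydrogen) in a conductor-like polarizable continuum model of acetonitrile. The blind forecast of 28.0 kcal/mol for the barrier in electronic energy above the separated molecules at ωB97M-V/def2-TZVP//B3LYP-D3(BJ)/ma-def2-SVP (with p functions on hydrogen) in a conductor-like polarizable continuum model of acetonitrile lies 8.0 kcal/mol over the calculated value.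

Where does the count start? The two partners also form a complex, the minimum at the reactant end of the path. That start gives a barrier of 24.9 kcal/mol in electronic energy above the complex of the two partners at ωB97M-V/def2-TZVP//B3LYP-D3(BJ)/ma-def2-SVP (with p functions on hydrogen) in a conductor-like polarizable continuum model of acetonitrile.

Next, the gap between the two zeros. Counted from the complex of the two partners the barrier in electronic energy at B3LYP-D3(BJ)/ma-def2-SVP (with p functions on hydrogen) in a conductor-like polarizable continuum model of acetonitrile is 6.2 kcal/mol higher than counted from the separated molecules. The depth of the complex is no sharp number here: in a double-zeta basis close partners borrow each other's basis functions, and that lowers both the complex and the transition state by a few kcal/mol against the separated molecules.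

So much for the zero. Now keep the geometries fixed and swap only the method behind the energy. The barrier in electronic energy above the separated molecules in a conductor-like polarizable continuum model of acetonitrile, always with the saddle point and the minima on both sides as optimised at B3LYP-D3(BJ)/ma-def2-SVP (with p functions on hydrogen), comes to 13.7 kcal/mol at B3LYP-D3(BJ)/ma-def2-SVP (with p functions on hydrogen), 15.1 kcal/mol at B3LYP-D3(BJ)/def2-TZVP, 20.9 kcal/mol at M06-2X/def2-TZVP and 20.0 kcal/mol at ωB97M-V/def2-TZVP.

The continuum medium comes last of the variations, beginning with the medium of the geometries: going from the gas phase to a conductor-like polarizable continuum model of acetonitrile at B3LYP-D3(BJ)/ma-def2-SVP (with p functions on hydrogen), both on the geometries optimised in a conductor-like polarizable continuum model of acetonitrile, in electronic energy, lowers the barrier, counted from the separated molecules, by 6.3 kcal/mol. Two other media complete the set. Going from the gas phase to a conductor-like polarizable continuum model of dichloromethane at B3LYP-D3(BJ)/ma-def2-SVP (with p functions on hydrogen), both on the geometries optimised in a conductor-like polarizable continuum model of acetonitrile, in electronic energy, lowers the barrier, counted from the separated molecules, by 5.5 kcal/mol. Going from the gas phase to a conductor-like polarizable continuum model of water at B3LYP-D3(BJ)/ma-def2-SVP (with p functions on hydrogen), both on the geometries optimised in a conductor-like polarizable continuum model of acetonitrile, in electronic energy, lowers the barrier, counted from the separated molecules, by 6.4 kcal/mol.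

That leaves where the step leads, from the sulfide and the bromide to the salt. The path has a reaction energy in electronic energy between the minima at the two ends of the path at B3LYP-D3(BJ)/ma-def2-SVP (with p functions on hydrogen) in a conductor-like polarizable continuum model of acetonitrile that comes to -6.2 kcal/mol. It also has a reaction energy in electronic energy between the minima at the two ends of the path at ωB97M-V/def2-TZVP//B3LYP-D3(BJ)/ma-def2-SVP (with p functions on hydrogen) in a conductor-like polarizable continuum model of acetonitrile that comes to -6.6 kcal/mol. The step shows a reaction energy in electronic energy between the separate, relaxed molecules of the two sides at ωB97M-V/def2-TZVP//B3LYP-D3(BJ)/ma-def2-SVP (with p functions on hydrogen) in a conductor-like polarizable continuum model of acetonitrile that comes to -7.1 kcal/mol. The blind forecast of 6.0 kcal/mol for the reaction energy in electronic energy between the separate, relaxed molecules of the two sides at ωB97M-V/def2-TZVP//B3LYP-D3(BJ)/ma-def2-SVP (with p functions on hydrogen) in a conductor-like polarizable continuum model of acetonitrile lies 13.1 kcal/mol over the calculated value.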